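Start with the groups. In chloroketene, `O=[C:8]=[CH:4]Cl`, C4 is the end carbon of the ketene and carries one chlorine and one hydrogen. Its neighbour C8 is the central ketene carbon, and the one other atom on it is the unlabelled carbonyl oxygen. In chloro(methyl)ketene, `CC(Cl)=[C:6]=[O:5]`, C6 is the central ketene carbon and O5 is its oxygen. The end carbon next to C6 has no label and carries a methyl group and a chlorine.

Now what happens at these atoms. The end carbon of chloroketene bonds to the central carbon of chloro(methyl)ketene, and the oxygen of chloro(methyl)ketene bonds to the central carbon of chloroketene. In this step C4-C6 forms and C8-O5 forms, while C4-C8 drops to a single bond and C6-O5 drops to a single bond.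

The product is `C/C(Cl)=C1\OC(=O)[C@H]1Cl`. It has a four-membered ring of three carbons and one oxygen, a cyclic ester with a carbon-carbon double bond leaving the ring.

Going round that ring: C4 keeps its chlorine and its hydrogen and is drawn as a stereocentre. C8 stands between C4 and O5 and keeps its unlabelled oxygen as the carbonyl group of the ester. O5 is the ring oxygen, joined to C8 and C6. C6 closes the ring back to C4 and keeps its double bond to the old end carbon, which stays outside the ring with its methyl group and its chlorine. The two chlorines end up on different carbons, one on the ring and one outside it.

For this reaction's class there is a card, counted over 44 reactions that we computed ourselves; as drawn, each is a [2+2] cycloaddition of two ketenes to a 4-alkylidene beta-lactone (the diketene type), and each has a path that joins its two ends; all of them pair ketene or a monosubstituted ketene with a disubstituted ketene, come from parent structures in which the group on the end carbon of one ketene and the second group, beside methyl, on the end carbon of the other are varied, and have 8 to 10 non-hydrogen atoms in all. Energies are electronic energies at ωB97M-V/def2-TZVP//B3LYP-D3(BJ)/def2-SVP in the gas phase; a barrier counts from the separated molecules. On the card the middle eight tenths of the barriers run from 9.5 kcal/mol to 20.2 kcal/mol, around a median of 15.7 kcal/mol. How far such an estimate carries, the members show: left out in turn and given the median of the others, they are missed by 3.5 kcal/mol on the mean; for 43% of them the estimate lies within two kcal/mol. This reaction's own estimate, made without it, is 15.5 kcal/mol. The barrier from the calculation itself is 15.9 kcal/mol. Among the card's barriers this one lies inside the span that holds eight of ten. The estimate missed by 0.4 kcal/mol, too low; that is smaller than the card's mean error of 3.5 kcal/mol. At the saddle point, for C4-C6 eight of ten of the card's reactions have 1.63 Å to 2.05 Å, the card estimates 1.91 Å, and the calculation gives 1.94 Å; for C8-O5 eight of ten of the card's reactions have 2.18 Å to 2.51 Å, the card estimates 2.42 Å, and the calculation gives 2.34 Å. By how far its bonds have changed, this is an early transition state.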